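How does this ring close, and what does the closure cost: `C[C:3]#[N+:1][C-:6](c1ccoc1)[CH:9]=[CH2:8]>>C[C:3]1=[N:1][C:6](c2ccoc2)=[CH:9][CH2:8]1`?

One bond has to be made, C3-C8, and the drawing shows none that has to break. Look at its two ends. C3 carries the methyl group and is joined to N1 by a triple bond. C8 is the methylene end of the vinyl group, and that group hangs on C6. C6 also bears the furan ring, and it holds the formal negative charge, while N1 holds the formal positive one.

The step drawn here, read from left to right, is a 1,5-electrocyclisation of a C-vinyl nitrile ylide.

The new ring of the product, as drawn, has five members. The rest of the drawing changes with it: C3-N1 is a double bond in the product, C6-C9 rises to a double bond, and C9-C8 drops to a single bond.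

So three questions are open. How far apart are C3 and C8 at the transition state? How far have the bonds of the chain moved there? Does charge shift on the two carbons that are about to bond?

The optimised saddle point has a single imaginary frequency of 388i cm-1, and its geometry shows C3-C8 measuring 2.44 Å at the transition state. At the other end of the path stands C3-C8 measuring 1.51 Å at the product end of the path.

The bond orders are of Wiberg's kind, in the IAO basis and the charges are IAO charges, at B3LYP-D3(BJ)/def2-SVP. For the new bond, C3-C8 stands at 24% of its change in bond order at the transition state. Along the vinyl arm, the optimised structure has a bond order of 1.29 for C6-C9 and a bond order of 1.60 for C9-C8. Around nitrogen, it has a bond order of 1.93 for C3-N1 and a bond order of 1.32 for C6-N1.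

Now the charges on the two carbons. For C3, the calculation has -0.01 e on C3 at the reactant end of the path and 0.06 e on C3 at the transition state. For C8, it has -0.31 e on C8 at the reactant end of the path and -0.32 e on C8 at the transition state.

Where does this place the saddle point along the path? The transition state is early, and the path has a single stage.

That leaves the energies. Energies are given in electronic energy at ωB97M-V/def2-TZVP//B3LYP-D3(BJ)/def2-SVP in the gas phase, unless something else is named, and a barrier is counted from the reactant at its lowest located minimum. How high is the climb? The ring closure needs a barrier in electronic energy above the reactant at its lowest located minimum at ωB97M-V/def2-TZVP//B3LYP-D3(BJ)/def2-SVP in the gas phase that comes to 9.2 kcal/mol. And where does the step end? The closed ring stands at a reaction energy of -53.1 kcal/mol in electronic energy between the separate, relaxed molecules of the two sides at ωB97M-V/def2-TZVP//B3LYP-D3(BJ)/def2-SVP in the gas phase.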